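How far along its path does the saddle point of this step lie, and does this step go with its class?

Start with the drawing, `COC(=O)[CH2:7][CH2:2][S@:1](C)=[O:8]>>COC(=O)[CH:7]=[CH2:2].C[S:1][OH:8]`, and with the groups at its reacting atoms. The reactant `COC(=O)[CH2:7][CH2:2][S@:1](C)=[O:8]` has a chain of two carbons, C7 and C2, with an ester group at one end and a sulfur at the other. C7 carries the methyl ester group, two hydrogens, one of them named H7, and C2. C2 carries two hydrogens of its own and is joined to S1. S1 carries a methyl group and O8, and the drawing gives it a fixed configuration, so it is a stereocentre. The ester group therefore stands on the carbon that gives up H7, and the sulfur with its oxygen stands on the neighbouring carbon, C2. Neither carbon bears any further group.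

The step drawn here, read from left to right, is a sulfoxide syn elimination.

Now follow the bonds one at a time. H7 moves from carbon to oxygen: H7-C7 breaks and H7-O8 forms. C2-S1 breaks in the same step, so the sulfur parts from the carbon chain and takes O8 and H7 with it. C7-C2 rises to a double bond, and S1-O8 drops to a single bond. Counting the drawn changes gives two bonds that break and one that forms, and C7-C2 counts in neither tally, as it stays a bond between the same two carbons throughout.

One molecule goes in and two come out. The first product is `[CH2:2]=[CH:7]C(=O)OC`, methyl acrylate, in which C7 is left with one hydrogen and the ester group, and C2 holds its two hydrogens and nothing else. The second product is `C[S:1][OH:8]`, methanesulfenic acid, in which S1 holds the methyl group and O8, and O8 holds the former H7. S1 carries no stereo mark in this product. The methyl group on S1 and the whole ester group come through the step as they were drawn, and neither holds a labelled atom. The named atoms that change partners are therefore H7, C7, C2, S1 and O8.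

How far a bond has come means the share that it has made of its change in Wiberg bond order between the path's two ends; energies are electronic, at B3LYP-D3(BJ)/def2-SVP, in the gas phase, counted from the minimum at the reactant end of the path. 16.1 kcal/mol is the barrier, +3.7 kcal/mol the reaction energy. The saddle point in numbers: H7-O8 1.20 Å (bond order 0.48), H7-C7 1.44 Å (bond order 0.38) and C2-S1 2.16 Å (bond order 0.59). On the mean the three forming and breaking bonds have come 48% of their way at the saddle point; the 34 steps of its class computed alike show a median of 50%, eight of ten between 49% and 52%: this step lies at the lower edge of that span, within a point of its end. These steps split at their median reaction energy, +1.1 kcal/mol: the half with the lower reaction energies has its saddle points at a median of 50%, the other half at 51%: within a point of each other: in this class the two halves do not part; this step is of the half with the higher reaction energies. Over 116 classes computed alike the classes' saddle points lie at a median of 27% in the most downhill third of the classes, by their median reaction energies (-107.7 kcal/mol to -31.9 kcal/mol), of 40% in the middle third and of 51% in the third at the uphill end (-6.0 kcal/mol to +37.8 kcal/mol); this step's class, at +1.1 kcal/mol, stands in the last third; for related steps textbooks know this direction, the more downhill the earlier the saddle point, as the Hammond postulate. In this step's class the bonds have come within 2 points of the class's median in eight of ten or more of the steps: so much to allow for on a next step of the class. The def2-SVP basis is too small for the bonds of oxidised sulfur. With the geometries unchanged, a better level, ωB97M-V/def2-TZVP, gives this step a barrier of 25.3 kcal/mol. For steps of this kind ωB97M-V/def2-TZVP puts the reaction energy about 9 kcal/mol higher than B3LYP-D3(BJ)/def2-SVP does, which would make it about +13 kcal/mol for this step. At ωB97M-V/def2-TZVP the median reaction energy for this step's class would be about +10 kcal/mol in place of +1.1 kcal/mol.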